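I start from the drawing: `CN(C)C(=O)C1CC[C:1](=[O+:6][O-:2])[CH2:9]C1>>CN(C)C(=O)[C@H]1CC[C:1]([O:6][OH:2])=[CH:9]C1`. H9-O2 has to form. H9-C9 has to break. H9 changes partner, from C9 to O2.

As drawn, from left to right, this step is a 1,4-shift of a hydrogen from the syn alkyl group of a carbonyl oxide to its end oxygen.

Now I read the atoms around those bonds. The ring has six atoms. C1 is a ring carbon, and it carries O6 and then O2 outside the ring. In the reactant, O6 bears the formal positive charge and O2 the formal negative one. C9 is the ring carbon joined to C1, and it holds H9. In the product, both formal charges are gone. C1-O6 drops to a single bond. C9-C1 rises to a double bond. The dimethylamide group stands on the ring carbon opposite C1. No bond of that group changes as drawn.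

That gives me my questions. How far does H9 stand from C9 and from O2 at the saddle point? How far has each bond order moved? What happens to the charge on H9 and on O2? Where between reactant and product does the transition state lie? How high is the barrier, and where does the step end? I take them in turn.

Lengths come first. For scale, the path starts with H9-C9 measuring 1.11 Å at the reactant end of the path. The optimised saddle point has H9-O2 at 1.40 Å and H9-C9 at 1.33 Å at the transition state. The path ends with H9-O2 measuring 0.97 Å at the product end of the path.

Next I count bonds. By bond order is meant the Wiberg bond order in the IAO basis, by charge the IAO charge, at B3LYP-D3(BJ)/def2-SVP. The saddle point carries H9-O2 with a bond order of 0.35 at the transition state and H9-C9 with a bond order of 0.52. Around C1 I read C9-C1 with a bond order of 1.31 and C1-O6 with a bond order of 1.32.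

How far along is that? H9-O2 has covered 40% of the way to its product bond order. For the breaking bond, H9-C9 has covered 43% of the way to its product bond order. H9-C9 and H9-O2 are about equally far along at the transition state. The two forming and breaking bonds have made 42% of their change in bond order on average at the transition state. This is a central transition state, and the path has a single stage.

Now the charge on the moving atom. The reactant has a charge of 0.15 e on H9 at the reactant end of the path. The saddle point has a charge of 0.24 e on H9 at the transition state. And the receiving oxygen? The reactant has a charge of -0.46 e on O2 at the reactant end of the path. The saddle point has a charge of -0.41 e on O2 at the transition state.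

That leaves the energy. What follows is free energy (low modes after Grimme, 1 M) at ωB97M-V/def2-TZVP on geometries from B3LYP-D3(BJ)/def2-SVP in the gas phase, with each barrier counted from the minimum at the reactant end of the path, wherever nothing else is named. I take the climb now: the calculation gives a 12.1 kcal/mol barrier at ωB97M-V/def2-TZVP//B3LYP-D3(BJ)/def2-SVP in the gas phase, in free energy (low modes after Grimme, 1 M), above the minimum at the reactant end of the path. Where does the step end? The computed balance of the step is a -21.2 kcal/mol reaction energy at ωB97M-V/def2-TZVP//B3LYP-D3(BJ)/def2-SVP in the gas phase, in free energy (low modes after Grimme, 1 M), between the minima at the two ends of the path.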